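As a bench chemist I start with the drawing, `COC(=O)c1ccc(-c2cc[c:3]([N+:6]#[C-:8])cc2)cc1>>COC(=O)c1ccc(-c2cc[c:3]([C:8]#[N:6])cc2)cc1`, and with what hangs on the reacting atoms. On the left, ring carbon C3 carries the isocyano group through N6, with N6 formally positive and the end carbon C8 formally negative. The neighbours of C3 in its ring carry only hydrogen. Opposite C3 in that ring sits the second ring of the biphenyl, and the second ring has a methyl ester opposite the link between the rings. On the right, C3 carries C8, and N6 is the end atom of a cyano group. So C3-C8 forms and C3-N6 breaks.

As drawn, from left to right, this step is a rearrangement of an isocyanide to a nitrile.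

The forecaster pictured C3 holding N6 and C8 at once at the saddle point. The forecaster reasoned that the cost of that bridged arrangement should set the barrier. It thought the pi system of the ring could help stabilise the bridge. The forecaster judged the ester on the second ring too remote to shift the barrier much. For the whole step the forecaster argued from bond strengths. It reasoned that the nitrile triple bond should be stronger than the isocyanide arrangement. It expected C3-C8 to be stronger than C3-N6. It expected the step to give off energy. It thought the ester would hardly change that figure.

Now for figures. Barriers are counted from the reactant at its lowest located minimum; unless something else is named they are given in electronic energy, in the gas phase, at ωB97M-V/def2-TZVP//B3LYP-D3(BJ)/def2-SVP.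

How high is the climb? The calculation gives a barrier in electronic energy above the reactant at its lowest located minimum at ωB97M-V/def2-TZVP//B3LYP-D3(BJ)/def2-SVP in the gas phase that comes to 37.1 kcal/mol. As to that climb, the blind forecast of 37.0 kcal/mol for the barrier in electronic energy above the reactant at its lowest located minimum at ωB97M-V/def2-TZVP//B3LYP-D3(BJ)/def2-SVP in the gas phase was 0.1 kcal/mol too low, which counts as a hit.

The path also has a reactant end with a minimum of its own. That end gives a barrier in electronic energy above the minimum at the reactant end of the path at ωB97M-V/def2-TZVP//B3LYP-D3(BJ)/def2-SVP in the gas phase that comes to 37.2 kcal/mol.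

The same geometries can be rescored with other methods. On the geometries optimised at B3LYP-D3(BJ)/def2-SVP, the saddle point's and those of the minima on both sides, the barrier in electronic energy above the reactant at its lowest located minimum in the gas phase comes to 42.0 kcal/mol at B3LYP-D3(BJ)/def2-SVP, 37.4 kcal/mol at M06-2X/6-311+G(d,p), 42.1 kcal/mol at ωB97X-D/def2-SVP, 38.9 kcal/mol at ωB97X-D/def2-TZVP and 37.1 kcal/mol at ωB97M-V/def2-TZVP. Each rescoring can then be held against the method that made the geometries. Taking them in turn, in electronic energy in the gas phase, the change from B3LYP-D3(BJ)/def2-SVP to M06-2X/6-311+G(d,p)//B3LYP-D3(BJ)/def2-SVP lowers the barrier, counted from the reactant at its lowest located minimum, by 4.7 kcal/mol. Next, in electronic energy in the gas phase, the change from B3LYP-D3(BJ)/def2-SVP to ωB97X-D/def2-SVP//B3LYP-D3(BJ)/def2-SVP moves the barrier, counted from the reactant at its lowest located minimum, by 0.1 kcal/mol, which counts as about the same. Then in electronic energy in the gas phase, the change from B3LYP-D3(BJ)/def2-SVP to ωB97X-D/def2-TZVP//B3LYP-D3(BJ)/def2-SVP lowers the barrier, counted from the reactant at its lowest located minimum, by 3.1 kcal/mol.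

One last comparison remains for the barrier. Going from the gas phase to a conductor-like polarizable continuum model of acetonitrile at B3LYP-D3(BJ)/def2-SVP, in electronic energy, moves the barrier, counted from the reactant at its lowest located minimum, by 0.3 kcal/mol, which counts as about the same, and going from the gas phase to the SMD (solvation model based on density) continuum model of acetonitrile at B3LYP-D3(BJ)/def2-SVP, in electronic energy, moves the barrier, counted from the reactant at its lowest located minimum, by 0.5 kcal/mol, which counts as about the same. Going from the gas phase to a conductor-like polarizable continuum model of toluene at B3LYP-D3(BJ)/def2-SVP, in electronic energy, moves the barrier, counted from the reactant at its lowest located minimum, by 0.2 kcal/mol, which counts as about the same, and going from the gas phase to the SMD (solvation model based on density) continuum model of toluene at B3LYP-D3(BJ)/def2-SVP, in electronic energy, moves the barrier, counted from the reactant at its lowest located minimum, by 0.3 kcal/mol, which counts as about the same.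

That leaves the place where the step ends up. The product side shows a reaction energy in electronic energy between the minima at the two ends of the path at ωB97M-V/def2-TZVP//B3LYP-D3(BJ)/def2-SVP in the gas phase that comes to -19.8 kcal/mol. Beside it stands a reaction energy in electronic energy between the minima at the two ends of the path at B3LYP-D3(BJ)/def2-SVP in the gas phase that comes to -19.3 kcal/mol. The remaining figure is a reaction energy in electronic energy between the separate, relaxed molecules of the two sides at ωB97M-V/def2-TZVP//B3LYP-D3(BJ)/def2-SVP in the gas phase that comes to -19.8 kcal/mol. The blind forecast of -24.0 kcal/mol for the reaction energy in electronic energy between the separate, relaxed molecules of the two sides at ωB97M-V/def2-TZVP//B3LYP-D3(BJ)/def2-SVP in the gas phase was 4.2 kcal/mol too low.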